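How far does the barrier of this step shift between the two calculations, and what do I allow for on a next step of the same kind?

Read the groups off the drawing, `C=[CH:7][O:8][CH2:3][O:2]CN>>[O:8]=[CH2:3].C=[CH:7][O:2]CN`: a vinyl group sits on O8, joined through its inner carbon C7, and an aminomethyl group sits on O2. What is called its class here: steps of two public data sets, computed anew, whose bonds form, break and change in order between the same elements and in the same pattern as this one's.

Now take the reactant, `C=[CH:7][O:8][CH2:3][O:2]CN`, slowly. It is one open chain, with no ring and no formal charge. From its vinyl end the chain runs: terminal methylene, C7, O8, C3, O2, a second methylene, then the amino group. C7 carries one hydrogen and a double bond to the terminal methylene. C3 is a methylene carbon with two hydrogens, held between O8 and O2 by one single bond to each. Both oxygens carry two single bonds as drawn.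

Next, list the changes among these atoms. Two bonds break: C7-O8 and C3-O2. One bond forms: C7-O2. C3-O8 rises to a double bond. All of this happens in the same step, and at the saddle point the reacting atoms C7, O8, C3 and O2 form a ring of four atoms.

The chain leaves this step as two molecules. One is formaldehyde, `[CH2:3]=[O:8]`, in which O8 now bears C3 alone. The other is `C=[CH:7][O:2]CN`, a vinyl ether in which C7 now bears O2, and O2 still bears the aminomethyl group.

On geometries from B3LYP-D3(BJ)/def2-SVP throughout: electronic energies in the gas phase, with barriers from the minimum at the reactant end of the path. This step's barrier is 74.0 kcal/mol at B3LYP/def2-SVP and 72.5 kcal/mol at B3LYP-D3(BJ)/def2-SVP: it moves by -1.5 kcal/mol. Its class, 112 steps computed alike, has a median of -0.7 kcal/mol for that change, with eight of ten from -1.5 kcal/mol to -0.1 kcal/mol: this step lies at the lower edge of that span. Add the class's median to a barrier at B3LYP/def2-SVP: in eight of ten or more of these steps the sum lay within 0.8 kcal/mol of the barrier at B3LYP-D3(BJ)/def2-SVP; on a next step of the class allow for as much. For this step the sum is 73.3 kcal/mol and the barrier at B3LYP-D3(BJ)/def2-SVP 72.5 kcal/mol: 0.8 kcal/mol apart, within the allowance; with nothing added the two barriers lie 1.5 kcal/mol apart; this step is one of the 112 steps counted.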